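Note to self, start with the drawing: `C1CC[S:3]CC1.N#C[CH2:4][Br:9]>>N#C[CH2:4][S+:3]1CCCCC1.[Br-:9]`. The left partner is a six-membered ring holding one sulfur atom. S3 has a ring methylene on each side and nothing else on it. C4 is a methylene carbon that sits between Br9 and a cyano group. On the right, S3 has three carbon neighbours and a formal positive charge, and Br9 stands alone as an anion. S3-C4 forms and C4-Br9 breaks. The step drawn here, read from left to right, is a bimolecular alkylation of a sulfide by an alkyl halide to a sulfonium salt.

From the structures one would expect the cyano group to decide a lot. The forecaster reasoned that this group should withdraw electrons and make C4 more attractive to the incoming sulfur. It thought that the pi system of the group could also delocalize negative charge at the saddle point. The forecaster argued that the ring sulfur should be a soft and polarizable nucleophile, well suited to a carbon-bromine electrophile. Bromide was thought to be an excellent leaving group. The forecaster concluded that all this should give a barrier under that of an unactivated alkyl bromide. On the reaction energy the forecaster reasoned that creating charge from neutral partners should cost energy. It expected a strongly polar continuum to stabilize the cation and the bromide. The forecaster assumed that bromide should bring little driving force beyond that. It expected the step to run downhill.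

How high is the saddle point, and from what zero? Convention for all that comes next: unless something else is named, an energy here is an electronic energy at ωB97M-V/def2-TZVP on geometries from B3LYP-D3(BJ)/ma-def2-SVP (with p functions on hydrogen) in a conductor-like polarizable continuum model of acetonitrile, and a barrier is counted from the separated molecules; the geometries were optimised in that medium too. The calculation puts the saddle point at a barrier of 22.9 kcal/mol in electronic energy above the separated molecules at ωB97M-V/def2-TZVP//B3LYP-D3(BJ)/ma-def2-SVP (with p functions on hydrogen) in a conductor-like polarizable continuum model of acetonitrile. As to the height, the blind forecast of 14.0 kcal/mol for the barrier in electronic energy above the separated molecules at ωB97M-V/def2-TZVP//B3LYP-D3(BJ)/ma-def2-SVP (with p functions on hydrogen) in a conductor-like polarizable continuum model of acetonitrile lies 8.9 kcal/mol under the calculated value.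

The other natural start is the minimum where the partners already sit together. From there the calculation has a barrier of 21.5 kcal/mol in electronic energy above the complex of the two partners at ωB97M-V/def2-TZVP//B3LYP-D3(BJ)/ma-def2-SVP (with p functions on hydrogen) in a conductor-like polarizable continuum model of acetonitrile. How far apart do the two zeros lie? The barrier in electronic energy at B3LYP-D3(BJ)/ma-def2-SVP (with p functions on hydrogen) in a conductor-like polarizable continuum model of acetonitrile counted from the complex of the two partners and that counted from the separated molecules lie 0.4 kcal/mol apart, which counts as about the same. One caution: in a basis of this size each partner borrows the other's basis functions once the two are close, which lowers the complex and the transition state by a few kcal/mol against the separated molecules (basis-set superposition).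

Now keep the structures and change the method. With the saddle point and the minima on both sides kept as optimised at B3LYP-D3(BJ)/ma-def2-SVP (with p functions on hydrogen), the barrier in electronic energy above the separated molecules in a conductor-like polarizable continuum model of acetonitrile comes to 13.3 kcal/mol at B3LYP-D3(BJ)/ma-def2-SVP (with p functions on hydrogen), 21.7 kcal/mol at M06-2X/def2-TZVP, 16.7 kcal/mol at PBE0-D3(BJ)/def2-TZVP, 23.2 kcal/mol at ωB97X-D/def2-TZVP and 22.9 kcal/mol at ωB97M-V/def2-TZVP.

Then the medium, three continua in turn. Going from the gas phase to a conductor-like polarizable continuum model of dichloromethane at B3LYP-D3(BJ)/ma-def2-SVP (with p functions on hydrogen), both on the geometries optimised in a conductor-like polarizable continuum model of acetonitrile, in electronic energy, lowers the barrier, counted from the separated molecules, by 5.8 kcal/mol. Next, going from the gas phase to a conductor-like polarizable continuum model of acetonitrile at B3LYP-D3(BJ)/ma-def2-SVP (with p functions on hydrogen), both on the geometries optimised in a conductor-like polarizable continuum model of acetonitrile, in electronic energy, lowers the barrier, counted from the separated molecules, by 6.7 kcal/mol. And for the third, going from the gas phase to a conductor-like polarizable continuum model of water at B3LYP-D3(BJ)/ma-def2-SVP (with p functions on hydrogen), both on the geometries optimised in a conductor-like polarizable continuum model of acetonitrile, in electronic energy, lowers the barrier, counted from the separated molecules, by 6.8 kcal/mol.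

Where does the step lead? The path ends with a reaction energy of -8.8 kcal/mol in electronic energy between the minima at the two ends of the path at ωB97M-V/def2-TZVP//B3LYP-D3(BJ)/ma-def2-SVP (with p functions on hydrogen) in a conductor-like polarizable continuum model of acetonitrile. The geometries' own method has a reaction energy of -9.3 kcal/mol in electronic energy between the minima at the two ends of the path at B3LYP-D3(BJ)/ma-def2-SVP (with p functions on hydrogen) in a conductor-like polarizable continuum model of acetonitrile. The separate molecules come to a reaction energy of -4.6 kcal/mol in electronic energy between the separate, relaxed molecules of the two sides at ωB97M-V/def2-TZVP//B3LYP-D3(BJ)/ma-def2-SVP (with p functions on hydrogen) in a conductor-like polarizable continuum model of acetonitrile. The blind forecast of -5.0 kcal/mol for the reaction energy in electronic energy between the separate, relaxed molecules of the two sides at ωB97M-V/def2-TZVP//B3LYP-D3(BJ)/ma-def2-SVP (with p functions on hydrogen) in a conductor-like polarizable continuum model of acetonitrile lies 0.4 kcal/mol under the calculated value and counts as a hit.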